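`C[C:5](=[O:3])[N:4](c1cccc(F)c1)[SiH3:9]>>C/[C:5]([O:3][SiH3:9])=[N:4]\c1cccc(F)c1`

`C[C:5](=[O:3])[N:4](CC#N)[SiH3:9]>>C/[C:5]([O:3][SiH3:9])=[N:4]\CC#N`

As drawn, from left to right, either reaction is a 1,3-shift of a silyl group from nitrogen to oxygen.

The single change between the two structures is the group on N4: a 3-fluorophenyl ring in the 3-fluorophenyl member, a cyanomethyl group in the cyanomethyl member. Everything else is shared. Each reactant is an amide with a silyl group on its nitrogen: C5 carries a methyl group and a double bond to O3, and N4 is bonded to C5, to Si9 and to the varied group. In both members Si9-N4 breaks and Si9-O3 forms, which moves the silyl group from nitrogen to oxygen. In the same step C5-O3 drops to a single bond and N4-C5 rises to a double bond. Note for later: the varied group stands directly on N4, an atom that loses a bond, and one bond away from C5. In the 3-fluorophenyl member a ring carbon is the atom bonded to N4, with the fluorine meta to it on the ring. In the cyanomethyl member that atom is a methylene carbon, which carries the cyano group. No bond inside either group changes as drawn. Each product is a silyl imidate, with the varied group on the doubly bonded nitrogen and the methyl group on C5.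

The geometries come from B3LYP-D3(BJ)/def2-SVP for both kinds of energy, the harmonic frequencies from the same level; the barriers are given at B3LYP-D3(BJ)/def2-SVP, in the gas phase, all of them; two barriers that lie 1.0 kcal/mol or less apart count as too close to call; both members' barriers are counted from the reactant at its lowest located minimum; for the free energies every molecule counts as an ideal gas at 1 atm and 298.15 K.

In electronic energy the calculation gives 12.2 kcal/mol for the 3-fluorophenyl member and 14.0 kcal/mol for the cyanomethyl member; the gap is 1.8 kcal/mol, and the lower barrier is the 3-fluorophenyl member's.

In free energy one finds a barrier of 13.4 kcal/mol for the 3-fluorophenyl member and of 13.4 kcal/mol for the cyanomethyl member, alike to the tenth and so too close to call.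

The barriers move by +1.2 kcal/mol for the 3-fluorophenyl member and by -0.6 kcal/mol for the cyanomethyl member between electronic energy and free energy; the gap between the two, counted as the cyanomethyl member's barrier less the 3-fluorophenyl member's, changes from +1.8 kcal/mol to 0.0 kcal/mol, by 1.8 kcal/mol.

Over 236 counted pairs, made of 163 reactions of this class, a single barrier moves by a median of 0.6 kcal/mol, the gap of a pair by a median of 0.5 kcal/mol, signs left aside; eight of ten gaps stay within 1.2 kcal/mol; of the 158 pairs whose gap is called in electronic energy, the order in free energy is the same in 127, the reverse in 2 and too close to call in 29; this pair is one of those counted.

When a further pair of the class is taken up, the gap in free energy is usually found within 1.2 kcal/mol of the gap in electronic energy; the barriers themselves move somewhat further: 0.6 kcal/mol in the median against 0.5 kcal/mol, less than twice as far; what is counted is what the change of the kind of energy does to a pair's gap, not the error of the harmonic treatment.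

For this pair the gap's move is 1.8 kcal/mol: beyond the 1.2 kcal/mol that covers eight cases of ten; the order of the two is called in electronic energy and too close to call in free energy.

How often such an estimate holds was counted on some computed cases of the class; for further cases it may hold less often.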